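In the step `CC[CH-:5][N+:1](C)(C)[CH2:7][CH3:8]>>CC[CH2:5][N:1](C)C.[CH2:7]=[CH2:8]`, what becomes of the bonds H8-C5, H8-C8 and C7-N1, and what molecules stand on each side? As drawn, from left to right, this step is an alpha',beta elimination of a free ammonium ylide over five centres, the ylide carbon taking the beta hydrogen, giving an alkene and a tertiary amine. H8-C5 is the new bond on the product side, and H8-C8 and C7-N1 are gone from it. C8-C7 rises to a double bond. The reactant `CC[CH-:5][N+:1](C)(C)[CH2:7][CH3:8]` is a single molecule with a formal positive charge on N1 and a formal negative charge on C5. N1 also carries two methyl groups, and C5 carries an ethyl group. C7 and C8 make up the ethyl group on N1: C7 is its methylene carbon, bonded to N1, and C8 is its methyl carbon, which holds H8. On the product side, N1 and C5 are neutral atoms of the tertiary amine `CC[CH2:5][N:1](C)C`, where the former H8 stands on C5. C7 and C8 are the two methylene ends of the alkene `C=C`, a separate molecule. The class is one in which one molecule becomes two; a single level serves throughout, B3LYP-D3(BJ)/def2-SVP in the gas phase, for geometries and harmonic frequencies too; for both reaction energies the reactant side's energy is taken off the product side's: a difference between the separate, relaxed molecules of the two sides. This step has an electronic reaction energy of -40.0 kcal/mol; with zero-point energy it stands at -42.8 kcal/mol: a correction of -2.8 kcal/mol. The correction is a change in zero-point energy, the energy that every vibration keeps even at absolute zero: where one molecule splits, some of its vibrations turn into translation and rotation of the two parts, which takes from the product side's zero-point energy. Leaving the class aside and counting all 8,144 computed steps in which one molecule becomes two, none larger than 24 non-hydrogen atoms, the middle one of the corrections is -3.8 kcal/mol; four in five stay between -5.0 kcal/mol and -2.4 kcal/mol; a step of an unknown class can go by this: take 3.8 kcal/mol off its electronic reaction energy, give or take 1.4 kcal/mol. Set apart as this class, 34 counted steps show a median correction of -3.4 kcal/mol, with -3.7 kcal/mol to -3.0 kcal/mol for four in five; the step told here stands over that range. The class's rule gives a further step's reaction energy with zero-point energy as its electronic reaction energy less 3.4 kcal/mol, give or take 0.4 kcal/mol, that range's farthest reach from its median; neither margin says how accurate a reaction energy is at this level: each measures the spread of the correction. On this step, by the count of molecules alone, -40.0 kcal/mol less 3.8 kcal/mol gives -43.8 kcal/mol, 1.0 kcal/mol from the computed -42.8 kcal/mol: inside the count's margin of 1.4 kcal/mol. Worked with the class's median, -40.0 kcal/mol less 3.4 kcal/mol comes to -43.4 kcal/mol, 0.6 kcal/mol from the computed -42.8 kcal/mol, outside the class's margin of 0.4 kcal/mol; here the class's rule comes nearer.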